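How far apart do the two computed barriers of this step stand, and what do I allow for on a next one? Look at the groups on the reacting atoms as drawn: each molecule has a carbonyl carbon doubly bonded to a methylene end, and only hydrogens sit on that end. The reaction as drawn is `O=[C:7]=[CH2:9].O=[C:4]=[CH2:8]>>O=[C:7]1[CH2:9][C:4](=O)[CH2:8]1`. As drawn, from left to right, this step is a [2+2] cycloaddition of two ketenes to a cyclobutane-1,3-dione. In `O=[C:7]=[CH2:9]` the carbonyl carbon is C7 and the methylene end C9; in `O=[C:4]=[CH2:8]` they are C4 and C8. C9-C4 and C7-C8 form, each joining the methylene end of one ketene to the carbonyl carbon of the other. C9-C7 drops to a single bond, as does C8-C4. New in `O=[C:7]1[CH2:9][C:4](=O)[CH2:8]1` is a four-membered ring of C7, C9, C4 and C8, where C7 and C4 each bear a carbonyl oxygen. On geometries from B3LYP-D3(BJ)/def2-SVP throughout: electronic energies in the gas phase, with barriers from the separated molecules. 22.7 kcal/mol at B3LYP/def2-SVP, 18.9 kcal/mol at B3LYP-D3(BJ)/def2-SVP: this step's barrier moves by -3.8 kcal/mol between the two. Among the 50 steps of its class computed alike the median move is -6.7 kcal/mol; between -8.0 kcal/mol and -5.1 kcal/mol lie eight of ten: this step lies over the upper end of that span. A next step of this class computed alike: its barrier at B3LYP/def2-SVP plus the class's median, give or take 1.6 kcal/mol, is what to expect at B3LYP-D3(BJ)/def2-SVP: it held in eight of ten or more of these steps. This step's own barriers, 22.7 kcal/mol at B3LYP/def2-SVP and 18.9 kcal/mol at B3LYP-D3(BJ)/def2-SVP, differ by 3.8 kcal/mol; with the median added the sum reads 16.0 kcal/mol and misses by 2.9 kcal/mol: outside the allowance. The 50 steps counted include this step.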